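In `CC(=O)O[CH:10]=[C:5](C)C` the double bond C10-C5 carries two methyl groups on C5 and an acetoxy group, bound through its oxygen, on C10. The partner `C[C:7](=[O:1])[O:6][OH:3]` ends in the chain O6-O3-H3, and its carbonyl oxygen O1 sits on C7.

What must happen? O3 is handed to the alkene: C10-O3 forms and C5-O3 forms, which closes a three-membered ring. O3-O6 breaks, O3-H3 breaks and H3-O1 forms, so the peracid leaves as `CC(=O)O` beside `CC(=O)O[C@H]1OC1(C)C`.

How high should the climb be? The forecaster reasoned that the two methyl groups make the alkene a better donor toward the incoming oxygen. It reasoned that the ester oxygen on C10 adds some donation, while the acetyl group was thought to drain part of it. The barrier was therefore expected to lie below that of a simple terminal alkene.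

And the reaction energy? The forecaster argued that a weak peroxide bond and a pi bond are traded for two strong bonds from carbon to oxygen. The small ring was expected to offset this only in part, and the substituted alkene should trim the release somewhat.

A convention comes before any number: what follows is electronic energy at ωB97M-V/def2-TZVP on geometries from B3LYP-D3(BJ)/def2-SVP in the gas phase wherever nothing else is named, with each barrier counted from the separated molecules. The saddle point then shows a barrier in electronic energy above the separated molecules at ωB97M-V/def2-TZVP//B3LYP-D3(BJ)/def2-SVP in the gas phase that comes to 20.3 kcal/mol. The blind forecast of 12.0 kcal/mol for the barrier in electronic energy above the separated molecules at ωB97M-V/def2-TZVP//B3LYP-D3(BJ)/def2-SVP in the gas phase came out 8.3 kcal/mol too low.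

For the two sides of the equation the calculation gives a -54.8 kcal/mol reaction energy in electronic energy between the separate, relaxed molecules of the two sides at ωB97M-V/def2-TZVP//B3LYP-D3(BJ)/def2-SVP in the gas phase. On this quantity, the blind forecast of -52.0 kcal/mol for the reaction energy in electronic energy between the separate, relaxed molecules of the two sides at ωB97M-V/def2-TZVP//B3LYP-D3(BJ)/def2-SVP in the gas phase came out 2.8 kcal/mol too high.

What does the kind of energy do to the barrier? With vibrations included, going from electronic energy to electronic energy with zero-point energy at B3LYP-D3(BJ)/def2-SVP in the gas phase moves the barrier, counted from the separated molecules, by 0.4 kcal/mol, which counts as about the same. One kind further, going from electronic energy to enthalpy at B3LYP-D3(BJ)/def2-SVP in the gas phase moves the barrier, counted from the separated molecules, by 0.3 kcal/mol, which counts as about the same. The next change of kind is another matter: going from electronic energy to free energy (harmonic, 1 atm) at B3LYP-D3(BJ)/def2-SVP in the gas phase raises the barrier, counted from the separated molecules, by 10.7 kcal/mol.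

How are the soft vibrations handled? In the treatment after Grimme each vibration's entropy lies between that of a harmonic oscillator and that of a free rotor, closer to the rotor the softer the vibration, while zero-point energy and enthalpy stay harmonic. With this treatment and the other standard state the saddle point has a barrier in free energy (low modes after Grimme, 1 M) above the separated molecules at ωB97M-V/def2-TZVP//B3LYP-D3(BJ)/def2-SVP in the gas phase that comes to 30.6 kcal/mol.

From where is the count taken? The two partners can form a complex, and from that zero the same saddle point stands at a barrier in electronic energy above the complex of the two partners at ωB97M-V/def2-TZVP//B3LYP-D3(BJ)/def2-SVP in the gas phase that comes to 27.4 kcal/mol.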